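`O=c1o[cH:5][cH:8][cH:4][c:1]1Cl.[CH:7]#[CH:2]>>O=C1O[C@@H:5]2[CH:8]=[CH:4][C@@:1]1(Cl)[CH:7]=[CH:2]2`

`O=c1o[cH:5][cH:8][cH:4][c:1]1Cl.C1CC1[C:2]#[CH:7]>>O=C1O[C@H:5]2[CH:8]=[CH:4][C@:1]1(Cl)[CH:7]=[C:2]2C1CC1`

Taken from left to right as drawn, the one reaction is a Diels-Alder reaction of a 2-pyrone with an alkyne and so is the other.

The one change: the hydrogen on C2 in the hydrogen member is a cyclopropyl group in the cyclopropyl member, and nothing else in the drawings differs. Left-hand side, both members: two molecules. One is the chlorinated pyrone, whose ring runs from the carbonyl carbon through C1, which bears the chlorine, then C4, C8 and C5 to the ring oxygen. The other is the alkyne C7-C2, with a hydrogen on C7 in both members. Right-hand side: one molecule, in which the carbonyl carbon and the ring oxygen form a bridge between C1 and C5. Two bonds form, C1-C7 and C5-C2, and no bond is gone outright. C1-C4 and C8-C5 each drop to a single bond, and C4-C8 rises to a double bond. C7-C2, triple on the left, is a double bond on the right. The changed group sits directly on an atom whose bonds change: on the left it is on the alkyne carbon C2, and on the right it is on that same carbon, now bonded to C5 and doubly bonded to C7.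

The level B3LYP-D3(BJ)/def2-SVP and electronic energy are common to the four reaction energies; the structures of reactants and products were optimised once, in the gas phase, and both media use them; both reaction energies are defined alike: the difference between the separate, relaxed molecules of the two sides, with the left-hand side subtracted; reaction energies are ranked with their signs, the more negative being the lower, and not ranked at 1.0 kcal/mol or less apart.

In the gas phase the reaction energy of the hydrogen member is -36.8 kcal/mol and that of the cyclopropyl member -35.7 kcal/mol, so that the hydrogen member lies 1.1 kcal/mol lower.

Taken in a conductor-like polarizable continuum model of toluene, the reaction energy is -35.6 kcal/mol in the hydrogen member's case and -34.6 kcal/mol in the cyclopropyl member's: too close to call, the difference being 1.0 kcal/mol.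

Subtracting the hydrogen member's reaction energy from the cyclopropyl member's gives the energy of a formal exchange: the cyclopropyl member's reaction forwards, the hydrogen member's backwards.

The hydrogen member's reaction energy shifts by +1.2 kcal/mol between the gas phase and the conductor-like model of toluene; the cyclopropyl member's shifts by +1.1 kcal/mol; the difference between the two changes by 0.1 kcal/mol, from +1.1 kcal/mol to +1.0 kcal/mol.

In this class, where 533 pairs of 315 reactions are counted, by size, reaction energies shift by 1.1 kcal/mol in the median and differences change by 0.3 kcal/mol; eight in ten differences change by no more than 0.5 kcal/mol; a lower member is named in the gas phase in 414 pairs; in the conductor-like model of toluene that member stays lower in 395, gives way in none, and the call is too close in 19; that count includes this pair.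

On a further pair from this class, the difference in the gas phase is kept as the estimate in the conductor-like model of toluene, with 0.5 kcal/mol either way covering eight cases out of ten; of the 414 ranked pairs the ranking survives in 395; for a single reaction energy the median shift is 1.1 kcal/mol, two times the difference's 0.3 kcal/mol or more; the accuracy of the continuum model is not what these counts test.

This pair: a change of 0.1 kcal/mol in the difference, within the 0.5 kcal/mol that covers eight pairs in ten; in the gas phase the lower reaction energy belongs to the hydrogen member; in the conductor-like model of toluene the call is too close.

How often such an estimate holds was counted on some computed cases of the class; for further cases it may hold less often.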